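What does the barrier of this step come to at different levels of theory?

Good question, and the place to start is the bonds. In `C1CC[CH:4]=[N+:7]([O-:9])C1.C/[CH:5]=[CH:6]\C(F)(F)F>>C[C@H:5]1[C@H:4]2CCCC[N:7]2[O:9][C@H:6]1C(F)(F)F` two bonds have to be made, C4-C5 and O9-C6, and the drawing shows no bond broken outright. C4-N7 drops to a single bond, and C5-C6 drops to a single bond. Now look at where the atoms sit. C4 is the ring carbon doubly bonded to N7, and N7 carries O9, with a positive charge on N7 and a negative charge on O9. On the other partner, C5 bears the methyl group and C6 bears the trifluoromethyl group. So the two ends of the three-atom unit C4, N7, O9 reach for the two alkene carbons. The step drawn here, read from left to right, is a 1,3-dipolar cycloaddition of a nitrone to an alkene. At the saddle point the reacting atoms form a ring of five atoms, and its shape is endo, with methyl as the reference group.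

The saddle point and the minima on both sides were optimised at B3LYP-D3(BJ)/def2-SVP. Every other level in this answer is a single point on those geometries. That leaves two open questions for you to keep in mind. Which way does each of the other levels shift the barrier, and by how much? And how high is the barrier at each one?

The level is B3LYP-D3(BJ)/def2-SVP in the gas phase, the energies are given in electronic energy and a barrier is counted from the separated molecules, unless something else is named. We take the shifts now, one functional after another, and within each functional one basis set after the other. Set against B3LYP-D3(BJ)/def2-SVP, B3LYP/6-31G(d)//B3LYP-D3(BJ)/def2-SVP raises the barrier, counted from the separated molecules, by 9.9 kcal/mol; both barriers are in electronic energy in the gas phase. Staying with that functional and taking the other basis set, set against B3LYP-D3(BJ)/def2-SVP, B3LYP/def2-SVP//B3LYP-D3(BJ)/def2-SVP raises the barrier, counted from the separated molecules, by 9.7 kcal/mol; both barriers are in electronic energy in the gas phase. Then we turn to the second functional, which again comes with two basis sets. Set against B3LYP-D3(BJ)/def2-SVP, M06-2X/6-311+G(d,p)//B3LYP-D3(BJ)/def2-SVP raises the barrier, counted from the separated molecules, by 5.4 kcal/mol; both barriers are in electronic energy in the gas phase. The last of the four single points completes the set: set against B3LYP-D3(BJ)/def2-SVP, M06-2X/def2-TZVP//B3LYP-D3(BJ)/def2-SVP raises the barrier, counted from the separated molecules, by 8.3 kcal/mol; both barriers are in electronic energy in the gas phase.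

Now for the barriers themselves, taken in the same order of levels and starting from the level of the geometry. Keeping the structures of the saddle point and of the minima on both sides as B3LYP-D3(BJ)/def2-SVP gave them, the barrier in electronic energy above the separated molecules in the gas phase is 6.4 kcal/mol at B3LYP-D3(BJ)/def2-SVP, 16.3 kcal/mol at B3LYP/6-31G(d), 16.1 kcal/mol at B3LYP/def2-SVP, 11.8 kcal/mol at M06-2X/6-311+G(d,p) and 14.7 kcal/mol at M06-2X/def2-TZVP.

What about the other end of the path, where the two sides of the drawn reaction are set against each other? The level of the geometry gives the step a -31.5 kcal/mol reaction energy at B3LYP-D3(BJ)/def2-SVP in the gas phase, in electronic energy, between the separate, relaxed molecules of the two sides. The first functional of the single points brings a -24.2 kcal/mol reaction energy at B3LYP/6-31G(d)//B3LYP-D3(BJ)/def2-SVP in the gas phase, in electronic energy, between the separate, relaxed molecules of the two sides and a -23.6 kcal/mol reaction energy at B3LYP/def2-SVP//B3LYP-D3(BJ)/def2-SVP in the gas phase, in electronic energy, between the separate, relaxed molecules of the two sides. The second functional brings a -35.9 kcal/mol reaction energy at M06-2X/6-311+G(d,p)//B3LYP-D3(BJ)/def2-SVP in the gas phase, in electronic energy, between the separate, relaxed molecules of the two sides and a -33.5 kcal/mol reaction energy at M06-2X/def2-TZVP//B3LYP-D3(BJ)/def2-SVP in the gas phase, in electronic energy, between the separate, relaxed molecules of the two sides.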